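What changes between the two sides of `C/[C:4](=[CH:1]/[C:2](c1ccc([N+](=O)[O-])cc1)=[O:5])[O:9][CH:6]=O>>C[C:4](/[CH:1]=[C:2](/c1ccc([N+](=O)[O-])cc1)[O:5][CH:6]=O)=[O:9]`, and how high is the barrier of that step?

One bond has to be made, O5-C6, and one has to be broken, O9-C6. The step drawn here, read from left to right, is a 1,5-shift of an acyl group between the two oxygens of an enol ester of a 1,3-dicarbonyl compound. Take the reactant `C/[C:4](=[CH:1]/[C:2](=[O:5])c1ccc([N+](=O)[O-])cc1)[O:9][CH:6]=O` one atom at a time. C4 carries a methyl group, a double bond to C1 and a single bond to O9. C1 carries one hydrogen and stands between C4 and C2. C2 carries a double bond to O5 and a phenyl ring with a nitro group in the para position. O9 links C4 to C6, and C6 is the carbon of a formyl group: it bears one hydrogen and a doubly bonded oxygen of its own. That oxygen and that hydrogen stay on C6 throughout, and the bonds of the methyl group and of the phenyl ring stand outside the change as well. The formyl group stays whole and exchanges one oxygen partner for the other, O9 for O5. Four further bonds change their order along the chain of atoms between those two oxygens: C4-O9 rises to a double bond, O5-C2 drops to a single bond, C2-C1 rises to a double bond, and C1-C4 drops to a single bond. In the product `C[C:4](=[O:9])/[CH:1]=[C:2](\[O:5][CH:6]=O)c1ccc([N+](=O)[O-])cc1`, C4 bears the methyl group and a carbonyl oxygen, O9, while C2 bears the nitrophenyl ring and the formyloxy group through O5, and C1 is now doubly bonded to C2.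

Electronic energies in the gas phase, barriers from the reactant at its lowest located minimum; both levels on geometries from B3LYP-D3(BJ)/def2-SVP. 13.6 kcal/mol at M06-2X/def2-TZVP, 11.9 kcal/mol at ωB97M-V/def2-TZVP: this step's barrier moves by -1.7 kcal/mol between the two. Its class, 208 steps computed alike, has a median of -2.2 kcal/mol for that change, with eight of ten from -2.6 kcal/mol to -1.7 kcal/mol: this step lies at the upper edge of that span. What to allow for on a next step of this class computed alike: 0.5 kcal/mol around the barrier at M06-2X/def2-TZVP with the class's median added, as in eight of ten or more of these steps. This step's own sum, 11.4 kcal/mol, misses its barrier at ωB97M-V/def2-TZVP by 0.5 kcal/mol: within the allowance; without the median added the miss is 1.7 kcal/mol; this step is itself among the 208 steps counted.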